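I start with what is drawn. One partner is `[CH2:6]=[NH+:2][CH2-:7]`. It is a chain of three heavy atoms. N2 sits in the middle, carries one hydrogen and the formal positive charge. C6 is a methylene end drawn with a double bond to N2. C7 is the other methylene end and carries the formal negative charge. Neither end bears any group but hydrogen.

The other partner is `N[C:4](O)=[CH2:5]`. Its double bond is C4-C5. C5 is a plain methylene end. C4 carries both an amino group and a hydroxyl group.

Now the product, `N[C:4]1(O)[CH2:5][CH2:6][NH:2][CH2:7]1`. I see a ring of five atoms: C4, C5, C6, N2, C7. I read off the pairing. C4-C7 forms. C5-C6 forms. The substituted carbon C4 therefore ends up next to C7, and the amino and hydroxyl groups stay on C4 in the ring. C4-C5 drops to a single bond. C6-N2 drops to a single bond. The formal charges on N2 and C7 are gone in the product. The reacting atoms at the transition state make a ring of five atoms as well.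

My questions. How many stages does the path have? Where on it does the transition state lie? How high is the barrier? And where along the path does each of the two new bonds reach the midpoint of its change?

I fix the conventions. On energies, barriers are counted from the complex of the two partners; unless something else is named they are given in electronic energy, in the gas phase, at B3LYP-D3(BJ)/def2-SVP. On bonding, by bond order is meant the Wiberg bond order in the IAO basis.

The stages come as the opening question, and the calculation gives a plain reply: the path has a single stage.

I walk the path from the reactant end. I look at the two gaps that must close and at the energy. The calculation finds that at 2% of the stretch of the path in which the bonds change the electronic energy at B3LYP-D3(BJ)/def2-SVP in the gas phase is 11.2 kcal/mol above the complex of the two partners, with C4-C7 at 2.73 Å (bond order 0.06), C5-C6 at 2.84 Å (0.05).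

Next I look for the top. According to the calculation, the transition state comes at 35% of the stretch of the path in which the bonds change. By its own measure, judged by how far the bond changes have come, the transition state is early. For the height, the calculation gives a barrier of 17.2 kcal/mol in electronic energy above the complex of the two partners at B3LYP-D3(BJ)/def2-SVP in the gas phase. Beside it stands a barrier of 15.5 kcal/mol in electronic energy above the complex of the two partners at ωB97M-V/def2-TZVP//B3LYP-D3(BJ)/def2-SVP in the gas phase.

Now the two new bonds, one by one. The calculation finds that C4-C7 reaches half of its change at 49% of the stretch of the path in which the bonds change. It also finds that C5-C6 reaches half of its change at 51% of that stretch.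

What remains is the product side. I look at the same two distances, at their bond orders, and at the energy there. The calculation finds that at 77% of the stretch of the path in which the bonds change the electronic energy at B3LYP-D3(BJ)/def2-SVP in the gas phase is -10.9 kcal/mol above the complex of the two partners, with C4-C7 at 1.85 Å (bond order 0.79), C5-C6 at 2.04 Å (0.80).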